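`OC[C:6](CCC/[CH:8]=[CH:5]/[CH:9]=[CH2:2])=[CH2:7]`

Question: what happens, bond by bond, when this open-chain alcohol closes to two fused rings, and how high is the barrier on the way? C6 carries the hydroxymethyl group and a tether of three methylene groups, and it is doubly bonded to C7, a bare methylene end. The other end of the tether sits on C8, which is doubly bonded to C5. C5 is joined to C9, and C9 is doubly bonded to C2, a second methylene end. The reaction as drawn is `OC[C:6](CCC/[CH:8]=[CH:5]/[CH:9]=[CH2:2])=[CH2:7]>>OC[C@@:6]12CCC[C@H:8]1[CH:5]=[CH:9][CH2:2][CH2:7]2`. The step drawn here, read from left to right, is an intramolecular Diels-Alder reaction.

C2-C7 and C8-C6 form. C9-C5 rises to a double bond, and C2-C9, C5-C8 and C7-C6 each drop to a single bond. The drawn product holds a five-membered ring fused to a six-membered ring.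

The forecaster reasoned that neither partner was electronically activated. It expected some help from the tether, and it expected a cost from closing a short chain into a trans arrangement and from making C6 quaternary. The barrier should therefore be that of an unactivated thermal reaction. The forecaster reasoned that the bond to C6 would have to form against the hydroxymethyl group and the tether, while C2 and C7 would both be unhindered methylene ends. It concluded that C2-C7 would change before C8-C6. The forecaster expected a single concerted stage with no intermediate, and it expected a central transition state.

In the calculation, what follows is electronic energy at B3LYP-D3(BJ)/def2-SVP in the gas phase, with each barrier counted from the minimum at the reactant end of the path, wherever nothing else is named. Bond orders are Wiberg bond orders in the IAO basis and charges are IAO charges.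

For the pair C2-C7 and C8-C6, the point at 24% of the stretch of the path in which the bonds change has an electronic energy at B3LYP-D3(BJ)/def2-SVP in the gas phase of 18.3 kcal/mol above the minimum at the reactant end of the path, with 2.48 Å for C2-C7 (bond order 0.15), 2.43 Å for C8-C6 (0.14).

Where does the transition state lie? 45% of the stretch of the path in which the bonds change lies before the transition state. The blind forecast that the transition state would be central does not hold: early or late is judged here by the bond orders: on average the two forming bonds have come 36% of their way at the transition state (early under 40%, late over 60%), which makes it early; the place on the way, in per cent of the stretch, is a second measure.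

How high is the barrier? The calculation arrives at a 26.0 kcal/mol barrier above the minimum at the reactant end of the path, in electronic energy at ωB97M-V/def2-TZVP//B3LYP-D3(BJ)/def2-SVP in the gas phase. Beside it stands a 22.3 kcal/mol barrier above the minimum at the reactant end of the path, in electronic energy at B3LYP-D3(BJ)/def2-SVP in the gas phase. The blind forecast of 27.0 kcal/mol for the barrier in electronic energy above the minimum at the reactant end of the path at B3LYP-D3(BJ)/def2-SVP in the gas phase was 4.7 kcal/mol too high.

Do C2-C7 and C8-C6 change together or one after the other? At the transition state, C2-C7 and C8-C6 are about equally far along. C2-C7 is half changed at 52% of the stretch of the path in which the bonds change, and C8-C6 is half changed at 55% of that stretch. The blind forecast that C2-C7 would change before C8-C6 along the path stays open: the calculation does not settle it.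

As for the form of the path, the forecast that the path would run in one stage holds: the path has a single stage.

On the descent, C2-C7 and C8-C6 are again the bonds to watch, and the point at 98% of the stretch of the path in which the bonds change has an electronic energy at B3LYP-D3(BJ)/def2-SVP in the gas phase of 17.8 kcal/mol below the minimum at the reactant end of the path, with 1.67 Å for C2-C7 (bond order 0.96), 1.70 Å for C8-C6 (0.89).

From the point at 98% of that stretch the energy has 11.8 kcal/mol yet to fall to the minimum at the product end of the path. The calculation gives a -29.6 kcal/mol reaction energy between the minima at the two ends of the path, in electronic energy at B3LYP-D3(BJ)/def2-SVP in the gas phase.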